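`C[N+:5](C)([C@@H:8](C1CCC1)[CH:1]=[CH2:9])[O-:6]`

Which bonds change in this step, between which labelled atoms, and what sits at the reacting atoms?

Two methyl groups, O6 and C8 sit on N5 of the reactant `C[N+:5](C)([C@@H:8](C1CCC1)[CH:1]=[CH2:9])[O-:6]`, and the product is `C[N:5](C)[O:6][CH2:9]/[CH:1]=[CH:8]\C1CCC1`.

The step drawn here, read from left to right, is a [2,3]-Meisenheimer rearrangement of an allylic amine oxide.

N5 carries the formal positive charge of the reactant, and O6, bonded to N5 alone, carries the formal negative charge. C8, a stereocentre as drawn, bears one hydrogen, a cyclobutyl group and a vinyl group, whose inner carbon is C1 and whose terminal methylene is C9. The new bond C9-O6 forms between that methylene and the oxygen, while C8-N5 breaks. Along the carbon chain, C9-C1 drops to a single bond and C1-C8 rises to a double bond. The product carries no formal charges: N5 is a neutral amine nitrogen bonded to O6 and the two methyl groups, and O6 links N5 to C9. The double bond of the product is drawn cis, with C9 on C1 and the cyclobutyl group on C8 on the same side.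

A solvent model enters by single points alone, on the geometries optimised in the gas phase; each barrier stands above the reactant at its lowest located minimum; barriers are told in electronic energy, at B3LYP-D3(BJ)/def2-SVP.

For this step a barrier of 14.1 kcal/mol in the gas phase stands beside one of 18.7 kcal/mol in a conductor-like polarizable continuum model of acetonitrile, a shift of +4.6 kcal/mol with the change of medium.

Among the steps counted for the class, 91 in all, the barrier shifts by a median of +4.3 kcal/mol, in eight of ten steps by +2.1 kcal/mol to +5.6 kcal/mol; this step, itself counted, lies within that span.

If a further step of this class is in question, the barrier in the conductor-like model of acetonitrile is estimated as the one in the gas phase plus 4.3 kcal/mol, in most cases within 2.2 kcal/mol, the farthest that the span runs from its median; the margin is on the shift alone, not on how true the continuum model is; more than half of the median shift is margin here (2.2 kcal/mol of 4.3 kcal/mol): the direction carries to a further step, the size much less so.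

On the present step 14.1 kcal/mol plus 4.3 kcal/mol comes out at 18.4 kcal/mol; the calculation in the conductor-like model of acetonitrile gives 18.7 kcal/mol; the two lie 0.3 kcal/mol apart, inside the margin; with nothing added the gap would be 4.6 kcal/mol.

How often such an estimate holds was counted on some computed cases of the class; for further cases it may hold less often.

This step's gas-phase barrier is better taken from ωB97M-V/def2-TZVP, which on the same geometries gives 25.4 kcal/mol.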